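`[CH:8]#[N+:1][NH-:6].CCC[C:7]1=[CH:2]CCCC1`

The question is what exchanging the propyl group on C7 for an ethoxycarbonyl group does to the barrier and to the transition state of the cycloaddition of a nitrile imine to a substituted cyclohexene.

Start from the drawn structures. The dipole `C#[N+][NH-]` is the same in both members, and it meets either the propyl alkene `CCCC1=CCCCC1` or the ethoxycarbonyl alkene `CCOC(=O)C1=CCCCC1`. For the propyl member the reaction is drawn as `[CH:8]#[N+:1][NH-:6].CCC[C:7]1=[CH:2]CCCC1>>CCC[C@:7]12CCCC[C@H:2]1[NH:6][N:1]=[CH:8]2`. The varied group sits directly on C7, one of the two carbons of the ring double bond, and C7 is an atom that receives a new bond. Its neighbour C2 carries one hydrogen. C8-C7 forms at the substituted carbon and N6-C2 forms at the other end of the alkene, while C7-C2 drops to a single bond and C8-N1 drops from a triple to a double bond. So a ring of five atoms closes, made up of C7, C8, N1, N6 and C2. In the product C7 is bonded to four carbon atoms.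

From these structures the forecaster reasoned that the comparison between the two groups would be an electronic one. It reasoned that conjugation with the carbonyl would lower the empty orbital of the alkene and would strengthen its interaction with the filled orbital of the dipole. The forecaster expected a propyl group to offer no such stabilization. The forecaster concluded that the ethoxycarbonyl member should have the lower barrier, and it guessed a definite size for the gap.

The setting, unless another is named: electronic energy, ωB97M-V/def2-TZVP//B3LYP-D3(BJ)/def2-SVP, the gas phase, with a barrier measured from the separated molecules. As to the two barriers, the blind forecast that the ethoxycarbonyl member would have the lower barrier holds: the barrier in electronic energy above the separated molecules at ωB97M-V/def2-TZVP//B3LYP-D3(BJ)/def2-SVP in the gas phase for the propyl member, 11.6 kcal/mol, is higher than that for the ethoxycarbonyl member, 7.7 kcal/mol. The blind forecast of 4.0 kcal/mol for the gap by which the ethoxycarbonyl member would lie below the other, both barriers taken in electronic energy above the separated molecules at ωB97M-V/def2-TZVP//B3LYP-D3(BJ)/def2-SVP in the gas phase, came out 0.1 kcal/mol too large, which counts as a hit. In the calculation, the barrier in electronic energy above the separated molecules at ωB97M-V/def2-TZVP//B3LYP-D3(BJ)/def2-SVP in the gas phase of the propyl member lies 3.9 kcal/mol above that of the ethoxycarbonyl member.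

Now the transition states, taken bond by bond. The bond orders are of Wiberg's kind, in the IAO basis, at B3LYP-D3(BJ)/def2-SVP. The transition state is early in both members. The group that was changed stands on C7. The bond to ask about at that atom is C8-C7. For this bond, C8-C7 at the transition state of the propyl member, 2.18 Å, is shorter than that bond at the transition state of the ethoxycarbonyl member, 2.31 Å. The other new bond joins N6 to C2, the neighbouring ring carbon. At C2, N6-C2 at the transition state of the ethoxycarbonyl member, 2.28 Å, is shorter than that bond at the transition state of the propyl member, 2.50 Å.

How far have the two bonds come, measured by bond order? The mean share of their change in bond order that the two forming bonds have made at the transition state of the ethoxycarbonyl member, 27%, and that at the transition state of the propyl member, 27%, are about the same. How evenly do they change? The synchronicity at the transition state of the ethoxycarbonyl member, 0.93, is larger than that at the transition state of the propyl member, 0.83. Within the ethoxycarbonyl member, N6-C2 and C8-C7 are about equally far along at the transition state of the ethoxycarbonyl member.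

Where does the step end? The reaction energy in electronic energy between the separate, relaxed molecules of the two sides at ωB97M-V/def2-TZVP//B3LYP-D3(BJ)/def2-SVP in the gas phase for the ethoxycarbonyl member, -65.8 kcal/mol, and that for the propyl member, -66.2 kcal/mol, are about the same. A second pair of barriers remains to be read. The barrier in electronic energy above the separated molecules at B3LYP-D3(BJ)/def2-SVP in the gas phase for the propyl member, 7.8 kcal/mol, is higher than that for the ethoxycarbonyl member, 4.2 kcal/mol.

Which forming distance at the transition state goes along with the barrier in this pair?

In this pair the lower barrier in electronic energy above the separated molecules at ωB97M-V/def2-TZVP//B3LYP-D3(BJ)/def2-SVP in the gas phase goes with the shorter N6-C2 distance at the transition state.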